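Question: how does the migration `[H]/[N:2]=[CH:3]/[C:4](=O)NC=C>>[H]/[C-:3]=[NH+:2]/[C:4](=O)NC=C` run along its path, where is its transition state, and how high is the barrier?

Start with what is drawn. In the reactant `[H]/[N:2]=[CH:3]/[C:4](=O)NC=C` the carbon C3 carries one hydrogen, is doubly bonded to the nitrogen N2, and is singly bonded to the carbonyl carbon C4. N2 carries one hydrogen. C4 bears its oxygen and an amide nitrogen, which in turn holds a vinyl group. In the product `[H]/[C-:3]=[NH+:2]/[C:4](=O)NC=C` the carbonyl carbon sits on nitrogen, N2 is drawn with a positive formal charge and C3 with a negative one. The bond C4-N2 forms and the bond C4-C3 breaks. The three reacting atoms make a ring of three atoms at the transition state.

What would one expect from these structures alone? The forecaster reasoned that the lone pair on N2 would lean onto the neighbouring carbonyl carbon while the oxygen takes up electron density. It therefore expected the new bond to nitrogen to develop before the old bond to carbon gives way. The forecaster pictured a bridged arrangement between these two events, so that the path would run in two stages through a single transition state. The forecaster judged the charge-separated product to be the high-energy side, and it thus expected a late transition state. The barrier should be raised, in the forecaster's view, by the cost of the three-membered bridge, by the loss of conjugation between imine and carbonyl group, and by the separation of charge without a surrounding medium.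

Now the calculation, with two conventions set down beforehand. For the energies, the level is B3LYP-D3(BJ)/def2-SVP in the gas phase and the energies are given in electronic energy, unless something else is named; a barrier is counted from the minimum at the reactant end of the path. For the bonding, bond orders are Wiberg bond orders in the IAO basis and charges are IAO charges.

The place to look at the start of the path is the gap between the carbonyl carbon and the nitrogen, next to the bond that still holds the carbonyl carbon: at 2% of the stretch of the path in which the bonds change the electronic energy at B3LYP-D3(BJ)/def2-SVP in the gas phase is 28.1 kcal/mol above the minimum at the reactant end of the path, with C4-N2 at 2.02 Å (bond order 0.08), C4-C3 at 1.50 Å (0.92).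

How do the two bonds share the stretch that comes next? Concerning the sequence, the blind forecast that C4-N2 would change before C4-C3 along the path holds: along the path C4-C3 lags behind C4-N2. The forecast that the path would run in two stages does not hold: the path runs in one stage.

Where does the summit stand in that stretch? As to its position, the forecast that the transition state would be late does not hold: judged by how far the bond changes have come, the transition state is central.

How high is it? The top of the path corresponds to a barrier of 73.5 kcal/mol in electronic energy above the minimum at the reactant end of the path at B3LYP-D3(BJ)/def2-SVP in the gas phase. A single-point energy on the same geometries yields a barrier of 71.7 kcal/mol in electronic energy above the minimum at the reactant end of the path at ωB97M-V/def2-TZVP//B3LYP-D3(BJ)/def2-SVP in the gas phase. On the height, the blind forecast of 52.0 kcal/mol for the barrier in electronic energy above the minimum at the reactant end of the path at B3LYP-D3(BJ)/def2-SVP in the gas phase came out 21.5 kcal/mol too low.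

What remains is the product end, where the same two distances are to be read again, now with the carbonyl carbon on nitrogen: at 99% of the stretch of the path in which the bonds change the electronic energy at B3LYP-D3(BJ)/def2-SVP in the gas phase is 48.2 kcal/mol above the minimum at the reactant end of the path, with C4-N2 at 1.45 Å (bond order 0.90), C4-C3 at 2.22 Å (0.05).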